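`CC[C:9]#[N+:3][N-:6]C.FC(F)(F)[C:5]#[N:7]`

An ethyl group sits on C9 and a methyl group on N6 in `CC[C:9]#[N+:3][N-:6]C`, and a trifluoromethyl group sits on C5 in `FC(F)(F)[C:5]#[N:7]`. The right side holds the single molecule `CC[c:9]1[n:3][n:6](C)[c:5](C(F)(F)F)[n:7]1`. As drawn, from left to right, this step is a 1,3-dipolar cycloaddition of a nitrile imine to a cyano group.

What is each molecule as drawn? In the nitrile imine, C9, N3 and N6 form an open chain of three atoms: a triple bond joins C9 to N3, N3 carries a positive formal charge and N6 a negative one. In the other reactant, the cyano group joins C5 to the terminal N7 by a triple bond. The product is a triazole, a five-membered ring of three nitrogen atoms and two carbon atoms, with no formal charges.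

Which bonds are new? Two bonds form: C9-N7 joins the carbon end of the chain to the cyano nitrogen, and N6-C5 joins the nitrogen end to the cyano carbon.

Which bonds are gone? No bond of the reactants breaks. C9-N3 and N7-C5, triple bonds on the left, are ring bonds on the right, each drawn double in one valence structure of the ring.

What stands beside what in the ring? The new bond N6-C5 places the nitrogen with the methyl group beside the carbon with the trifluoromethyl group, and N7 stands between the two ring carbons.

Each reaction energy is the difference between the separate, relaxed molecules of the two sides: what the product side has, less what the reactant side has; the class is one in which two molecules become one; geometries, harmonic frequencies and energies are all computed at B3LYP-D3(BJ)/def2-SVP in the gas phase; free energies are for ideal gases at 298.15 K, each species at 1 atm. The electronic reaction energy of this step, -94.5 kcal/mol, becomes -76.0 kcal/mol in free energy: the correction amounts to +18.5 kcal/mol. The entropy term alone comes to +14.5 kcal/mol: the product is one molecule where two moved and turned freely, and that motion is now vibration; the remaining +4.0 kcal/mol of the correction comes from zero-point energy and thermal enthalpy. Leaving the class aside and counting all 22,021 computed steps in which two molecules become one, none larger than 28 non-hydrogen atoms, +18.1 kcal/mol is the median correction, and from +16.1 kcal/mol to +19.7 kcal/mol lie four in five; so a step of no known class is estimated by its electronic reaction energy plus 18.1 kcal/mol, with 2.0 kcal/mol as the margin. That count is mostly of cycloadditions, though, and a whole class of any kind can lie outside its margin, often at about 15 kcal/mol. In this class by itself 63 steps are counted: a median correction of +19.5 kcal/mol, with four in five from +18.5 kcal/mol to +20.3 kcal/mol; this step lies at the lower end of that range. On a further step of the class the estimate of the reaction energy in free energy is its electronic reaction energy plus 19.5 kcal/mol, give or take 1.0 kcal/mol, as far as that range reaches from the median; both margins are on the correction between the two kinds of energy, neither on the level's own error. Here the rule by the count of molecules yields -76.4 kcal/mol and the calculation -76.0 kcal/mol: a gap of 0.4 kcal/mol, inside that rule's margin of 2.0 kcal/mol. With the class's median instead, -94.5 kcal/mol plus 19.5 kcal/mol makes -75.0 kcal/mol, 1.0 kcal/mol away from the computed -76.0 kcal/mol, inside the class's margin of 1.0 kcal/mol; the nearer estimate is the coarser one.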